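On the board stand the first reaction, `CC[CH2:5][O:3][CH2:2][CH3:14]>>CC[CH:5]=[O:3].[CH2:14]=[CH2:2].[H][H]`, and the second reaction, `N[C:7](=O)[CH2:12][CH:13](O)[OH:11]>>O[CH:13]=[CH2:12].N[C:7](=O)[OH:11]`. Of the ether that comes apart into an aldehyde, ethene and dihydrogen and the amide diol that comes apart into an enol and carbamic acid, which has the higher barrier in electronic energy, which in free energy, and do the two keep their order from the one to the other?

We start with the ether and read it along the chain. It is ethyl propyl ether: a propyl group and an ethyl group, each bound through a carbon to the one oxygen, O3. The propyl group reaches O3 through C5, a methylene carbon that carries an ethyl tail and two hydrogens, of which we call one H5. The ethyl group reaches O3 through C2, also a methylene carbon, and C2 is joined to C14, the methyl end, which carries three hydrogens, among them H14. There is no charge on the drawing, no ring and no multiple bond: every bond in the ether is a single bond.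

Now we go to the right of the arrow and ask where each labelled atom has gone. C5 and O3 stay bonded, and C5-O3 rises to a double bond: the propyl end has become propanal, with the ethyl tail still on C5 and one hydrogen still on C5. C2 and C14 stay bonded too, and C2-C14 rises to a double bond: the ethyl group has become ethene. H5-H14 forms, and that new bond is the dihydrogen on the right. Three bonds must go for all of that. O3-C2 breaks, which takes the ethyl group off the oxygen. C14-H14 breaks at the methyl end, and C5-H5 breaks on the carbon next to the oxygen. So one bond forms and three break, and the two double bonds on the right are single bonds on the left. At the saddle point the reacting atoms form a ring of six atoms, and we can walk round it on the drawing: H14, H5, C5, O3, C2, C14 and back to H14. Of the four bonds that form or break here, three have a hydrogen at one end or at both. At the end there is a carbonyl group, a carbon-carbon double bond and a molecule of hydrogen alone, in three separate molecules where one stood.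

Over to the second reaction. Its molecule is a chain of three carbons with a different group at each end. C7 is the carbon of a primary amide: it carries the amino nitrogen and the carbonyl oxygen. C12 is the methylene carbon in the middle, bound to C7 and C13. C13 carries two hydroxyl groups and one hydrogen, a geminal diol, and one of these hydroxyl oxygens is labelled O11. Here too the drawing shows no ring and no charge, but it holds one double bond from the start, the carbonyl of the amide.

On the right of the arrow, O11 sits on C7: C7-O11 forms. The amide carbon now carries its nitrogen, its carbonyl oxygen and a hydroxyl group, and that molecule is carbamic acid. C13-O11 breaks, and O11 bears its hydrogen on both sides of the arrow. C12-C7 breaks as well, which separates the amide carbon from the chain. C12 and C13 remain as a fragment of two carbons, and C13-C12 rises to a double bond; with the remaining hydroxyl group on C13, that fragment is the enol ethenol. So one bond forms and two break. At the saddle point the reacting atoms form a ring of four atoms, and again we can walk round it: C7, O11, C13, C12 and back to C7. Every bond in that ring joins two heavy atoms, and all the hydrogens of the amide diol stay on the atoms that carry them in the drawing.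

Now we lay the two drawings next to each other. Both start from one neutral molecule, and both shed an unsaturated fragment of two carbons: ethene on the one side, ethenol on the other. Each loses a carbon-oxygen bond, and each ends with a new double bond between two carbons. The carbonyl group of propanal is new, while the one in carbamic acid is the amide's own, carried across the arrow. The ether ends as three molecules, the amide diol as two. The ether holds one oxygen and no nitrogen; the amide diol holds three oxygens and a nitrogen. The drawings differ in much else besides.

Counting the bonds at the changing atoms on both drawings, we see that one or more of the bonds that form or break in the first reaction end at a hydrogen atom, in the second reaction none does; both start from one molecule and end as more than one; the two are paired because their electronic barriers lie within 5.0 kcal/mol, their heavy atoms within three, they share no molecule and are not of one class. All barriers here stand at ωB97M-V/def2-TZVP on geometries from B3LYP-D3(BJ)/def2-SVP in the gas phase; each barrier is counted from the minimum at the reactant end of the path. Zero-point and thermal terms come from a frequency calculation at B3LYP-D3(BJ)/def2-SVP, at 298.15 K. The first reaction's barrier in kcal/mol: electronic energy 78.4; with zero-point energy 71.1; enthalpy 71.1; free energy (harmonic, 1 atm) 71.6; free energy (low modes after Grimme, 1 M) 71.3. The barrier of the second reaction, kind by kind, in kcal/mol: 75.8 (electronic energy), 72.7 (with zero-point energy), 72.8 (enthalpy), 72.6 (free energy, harmonic, 1 atm), 72.7 (free energy, low modes after Grimme, 1 M). From 1 atm to 1 M neither free-energy barrier moves: in each reaction one species becomes one saddle point. What is left of the last step once the standard state is set aside, about -0.4 in the first reaction and about +0.1 kcal/mol in the second, is the low modes' treatment after Grimme.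

The first reaction's barrier is the higher by 2.6 kcal/mol in electronic energy and the lower by 1.4 kcal/mol in free energy (low modes after Grimme, 1 M): the two have changed places. Zero-point energy changes the first reaction's barrier less the second's by -4.2, the step to enthalpy by -0.1, the step to free energy by +0.7 and the last step by -0.4 kcal/mol: -4.0 kcal/mol in all, from +2.6 kcal/mol in electronic energy to -1.4 kcal/mol in free energy (low modes after Grimme, 1 M); a plus raises the first reaction's barrier against the second's. No other step moves the gap as far as zero-point energy does; that step leads in 81 of every 100 pairs of this kind (a hydrogen at the changing bonds in one reaction alone; both from one molecule to more than one) drawn as this one is, computed alike, in which one step leads at all; what zero-point energy gives, the step to free energy takes back in part. Adding zero-point energy moves the first reaction's barrier by -7.3 and the second reaction's by -3.1 kcal/mol: the first reaction's step is the lower by 4.2 kcal/mol.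

In the ether, C14-H14 sits at the methyl end of the ethyl group on O3. Above 2,500 cm-1 the first reaction has twelve modes in the reactant and ten at the saddle point, the second seven and seven; in both the first count equals the number of bonds to hydrogen atoms; in the first reaction two bonds to hydrogen break, C14-H14 and C5-H5, and two such modes are missing at the saddle point; in the second reaction none breaks and none is missing. When the bonds to hydrogen are sorted from everything else on both drawings, the calculation finds that the modes above 2,500 cm-1 move the first reaction's barrier by -8.2 and the second's by +0.6 kcal/mol: the first reaction's part is the lower by 8.8 kcal/mol; all other modes together move the first's by +0.9 and the second's by -3.7 kcal/mol. With the ether and the amide diol held up as one pair, we note that the zero-point step is the lower where a hydrogen is among the atoms whose bonds form or break, as in 82 of 100 pairs of this kind; here every pair of the kind is counted, whichever step leads, and only the two zero-point steps are compared. The modes above 2,500 cm-1 are the stretches of the bonds to hydrogen; in the first reaction the two bonds to hydrogen that break have no such stretch at the saddle point, and these stretches' zero-point energy comes off the barrier; the modes above 2,500 cm-1 put 8.8 kcal/mol between the two zero-point steps, and all other modes together take back 4.6 kcal/mol of it.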